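Which bonds must be made and broken in `CC[C:6](C(=O)OC)=[N+:9]=[N-:2].FC(F)(F)[C:4]#[CH:8]>>CC[C@:6]1(C(=O)OC)[N:9]=[N:2][CH:8]=[C:4]1C(F)(F)F`, and what does its barrier come to?

The step drawn here, read from left to right, is a 1,3-dipolar cycloaddition of a diazo compound to an alkyne.

Two bonds have to be made, C6-C4 and N2-C8. Nothing drawn in the reactants is broken outright: in the same step C6-N9 drops to a single bond and C4-C8 drops to a double bond. N9-N2 is drawn as a double bond on both sides of the arrow, so the drawn structures show no change there.

The diazo compound is `CC[C:6](=[N+:9]=[N-:2])C(=O)OC`. Its carbon C6 carries an ethyl group and a methyl ester group, has no hydrogen, and is joined to N9 by a double bond. N9 bears a formal positive charge, and the terminal nitrogen N2 bears a formal negative charge. The alkyne is `[CH:8]#[C:4]C(F)(F)F`, in which a triple bond joins C4 to C8. C4 carries a trifluoromethyl group, and C8 is the terminal carbon and carries one hydrogen atom.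

The two ends of the diazo unit, C6 and N2, are the atoms that bond to the alkyne. C6 pairs with C4, the carbon with the trifluoromethyl group, and N2 pairs with C8, the carbon with the hydrogen. N9 forms no new bond to either alkyne carbon.

The product `CC[C@:6]1(C(=O)OC)[N:9]=[N:2][CH:8]=[C:4]1C(F)(F)F` has a new five-membered ring of C6, N9, N2, C8 and C4, and both of its nitrogen atoms are formally neutral. C6 is now a ring carbon with four different neighbours, namely the ethyl group, the ester group, N9 and C4, and it is drawn with one configuration.

In this class two molecules meet at the saddle point; level, geometries and harmonic frequencies: B3LYP-D3(BJ)/def2-SVP; ideal gases, 298.15 K, 1 atm each; barriers count from the separated molecules. From electronic to Gibbs free energy a barrier adds three changes: zero-point energy, thermal enthalpy, and entropy times minus the temperature. 8.5 kcal/mol in electronic energy, 21.8 kcal/mol in free energy: a correction of +13.3 kcal/mol. By itself the entropy term is +13.0 kcal/mol: two molecules that moved freely are one unit at the saddle point, and that motion is now vibration. 227 reactions counted for the class: a median correction of +12.8 kcal/mol, four in five between +11.6 kcal/mol and +14.4 kcal/mol; here it lies inside that range. What to try on a further reaction of the class: add 12.8 kcal/mol, allow a margin of 1.6 kcal/mol; at least four cases in five stayed inside that. For this reaction the sum is 21.3 kcal/mol, the computed barrier 21.8 kcal/mol: a gap of 0.5 kcal/mol, inside the margin.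

How often such an estimate holds was counted on some computed cases of the class; for further cases it may hold less often.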